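The question: for the step `Clc1cccc([C:7]2([C:6](=[O:4])[N-:1][Cl:9])CC2)c1>>Clc1cccc([C:7]2([N:1]=[C:6]=[O:4])CC2)c1.[Cl-:9]`, which bonds change, in which order, and how high is the barrier on the way from the reactant end to the product end?

The reactant `[O:4]=[C:6]([N-:1][Cl:9])[C:7]1(c2cccc(Cl)c2)CC1` holds a three-membered carbon ring, and one carbon of that ring bears both a chlorophenyl group and a carbonyl group. That ring carbon is C7. The other two ring carbons are methylene groups and take no part in the drawn bond changes. The carbonyl carbon next to C7 is C6, which is double-bonded to O4 and single-bonded to N1. N1 bears the formal negative charge and also Cl9. The chlorine on the aromatic ring is a different atom from Cl9 and stays in place on both sides. On the right stand `[O:4]=[C:6]=[N:1][C:7]1(c2cccc(Cl)c2)CC1`, where N1 sits on C7 and C6 lies between N1 and O4 with a double bond to each, and the free ion `[Cl-:9]`, which is Cl9.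

The step drawn here, read from left to right, is a Hofmann rearrangement of an N-haloamide anion to an isocyanate and a halide ion.

Reading the two sides against each other, C7-N1 forms, C7-C6 breaks and N1-Cl9 breaks, so one bond forms and two break. In the same step, C6-N1 rises to a double bond. The atoms at the centre of the change are C7, which changes partner, N1, which exchanges Cl9 for C7, and C6, which gives up C7. The drawing leaves the timing and the energy open, and these need the calculation.

What follows is electronic energy at B3LYP-D3(BJ)/ma-def2-SVP (with p functions on hydrogen) in a conductor-like polarizable continuum model of water, with each barrier counted from the minimum at the reactant end of the path, wherever nothing else is named; the geometries were optimised in that medium too. The bond orders are of Wiberg's kind, in the IAO basis and the charges are IAO charges. The path has a single stage.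

Where does the transition state lie? 34% of the stretch of the path in which the bonds change lies before the transition state. How far have the bond changes come there? Judged by how far the bond changes have come at the transition state, 41% on average (under 40% early, over 60% late), the transition state is central; the per cent of the stretch says where it lies on the way, which is another measure.

The bonds to look at now are C7-N1, C7-C6 and N1-Cl9. The point at 34% of the stretch of the path in which the bonds change has an electronic energy at B3LYP-D3(BJ)/ma-def2-SVP (with p functions on hydrogen) in a conductor-like polarizable continuum model of water of 13.3 kcal/mol above the minimum at the reactant end of the path, with 2.04 Å for C7-N1 (bond order 0.27), 1.67 Å for C7-C6 (0.61), 2.42 Å for N1-Cl9 (0.32).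

How high is the barrier? The climb comes out as a barrier that comes to 13.3 kcal/mol above the minimum at the reactant end of the path, in electronic energy at B3LYP-D3(BJ)/ma-def2-SVP (with p functions on hydrogen) in a conductor-like polarizable continuum model of water. Beside it stands a barrier that comes to 20.9 kcal/mol above the minimum at the reactant end of the path, in electronic energy at ωB97M-V/def2-TZVP//B3LYP-D3(BJ)/ma-def2-SVP (with p functions on hydrogen) in a conductor-like polarizable continuum model of water.

Do the bonds change together or one after the other? Along the path N1-Cl9 changes before C7-N1, and along the path N1-Cl9 changes before C7-C6. At what point does each drawn bond reach the middle of its change? N1-Cl9 reaches half of its change at 27% of the stretch of the path in which the bonds change, C7-C6 reaches half of its change at 44% of that stretch, and C7-N1 reaches half of its change at 50% of that stretch.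

The atom to look at next is C7, with its partners N1 and C6. The point at 76% of the stretch of the path in which the bonds change has an electronic energy at B3LYP-D3(BJ)/ma-def2-SVP (with p functions on hydrogen) in a conductor-like polarizable continuum model of water of 18.9 kcal/mol below the minimum at the reactant end of the path, with 1.56 Å for C7-N1 (bond order 0.80), 2.02 Å for C7-C6 (0.11), 2.94 Å for N1-Cl9 (0.01).

At 76% of that stretch the path is not yet at its end: the energy there lies 25.3 kcal/mol above the minimum at the product end of the path. The calculation gives a reaction energy of -44.2 kcal/mol between the minima at the two ends of the path, in electronic energy at B3LYP-D3(BJ)/ma-def2-SVP (with p functions on hydrogen) in a conductor-like polarizable continuum model of water. On the same geometries the more reliable ωB97M-V/def2-TZVP gives this step a reaction energy of -36.0 kcal/mol.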